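`C/[C:8]([O:3]N)=[C:7](\C)[CH:2]=O`

Two neighbouring alkene carbons carry the groups that react: C8 bears a methyl group and an aminooxy group attached through O3, and C7 bears a methyl group and a formyl group with its carbon C2, as drawn in `C/[C:8]([O:3]N)=[C:7](\C)[CH:2]=O>>C[C:8]#[C:7]C.N[O:3][CH:2]=O`. Sorted by what happens to the bonds, this step stands with steps that start from one molecule, from a public data set, recomputed alike, in which likewise a carbon-oxygen bond forms, a carbon-carbon bond breaks, a carbon-oxygen bond breaks and a carbon-carbon double bond becomes a triple bond. The class takes in which changing bonds share an atom and leaves out all else in a structure; in size the members go up to 10 non-hydrogen atoms. The reactant is a single open-chain molecule, a tetrasubstituted alkene with a double bond between C8 and C7. C2 is an aldehyde carbon, with one hydrogen and a doubly bonded oxygen. O3 is singly bonded to C8 and to the amino nitrogen. As drawn, O3 and C2 stand on the same side of the alkene double bond, and the two methyl groups stand on the other. The bond changes involve four atoms: C2, O3, C8 and C7. A new C2-O3 bond forms between the aldehyde carbon and the oxygen of the aminooxy group. C7-C2 breaks, and C8-O3 breaks. C8-C7 rises to a triple bond. At the saddle point, these reacting atoms form a ring of four atoms. Two molecules result: an alkyne with a methyl group on each of C8 and C7, and a formate in which C2 now bears O3, with the amino group on O3. Both barriers are electronic energies in the gas phase, counted from the minimum at the reactant end of the path, on geometries from B3LYP-D3(BJ)/def2-SVP. The barrier of this step: 75.0 kcal/mol at M06-2X/def2-TZVP; 73.1 kcal/mol at ωB97M-V/def2-TZVP; the move, -1.9 kcal/mol. Over 87 steps of the class, computed alike, that change has a median of -2.3 kcal/mol; its middle eight tenths run from -3.5 kcal/mol to -1.5 kcal/mol: this step lies inside that span. An estimate for a next step of the class computed alike: its barrier at M06-2X/def2-TZVP and the class's median on top, 1.2 kcal/mol either way, for the barrier at ωB97M-V/def2-TZVP; eight of ten or more of the counted steps bear that out. With nothing added this step's barriers at M06-2X/def2-TZVP and at ωB97M-V/def2-TZVP lie 1.9 kcal/mol apart; the sum with the median, 72.7 kcal/mol, is 0.4 kcal/mol off, within the allowance. The 87 steps counted include this step.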